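Student: If a paper quotes a barrier for this carbamoyl shift, how far does that number depend on the level named beside it?

Let us start from the reactant, `C[C-:5](C)[N+:1]([C:2](N)=O)=[CH2:9]`. N1 carries a formal positive charge and three neighbours: the methylene carbon C9, drawn with a double bond to it; the carbonyl carbon C2 of the amide group, which also holds an oxygen and an amino group; and C5, which bears two methyl groups and a formal negative charge. The two charged atoms stand next to each other.

Now the product, `C[C:5](C)([C:2](N)=O)[N:1]=[CH2:9]`. Here the amide group sits on C5, and both formal charges are gone. The bond C5-C2 forms and the bond C2-N1 breaks, so the amide carbon moves from the nitrogen to the carbon beside it. At the saddle point C5, C2 and N1 make up a three-membered ring of reacting atoms, while C9 lies outside that ring, still attached to N1.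

The saddle point and the minima on both sides of it were optimised at B3LYP-D3(BJ)/def2-SVP. Each of the other levels is a single point on those structures. What does each level give for the barrier? What does each give for the reaction energy? How do the other levels differ from the level of the geometries?

Before any energy, the convention: barriers are counted from the minimum at the reactant end of the path; unless something else is named they are given in electronic energy, in the gas phase, at B3LYP-D3(BJ)/def2-SVP.

For the barriers, with the saddle point and the minima on both sides kept as optimised at B3LYP-D3(BJ)/def2-SVP, the barrier in electronic energy above the minimum at the reactant end of the path in the gas phase comes to 30.7 kcal/mol at B3LYP-D3(BJ)/def2-SVP, 30.0 kcal/mol at M06-2X/def2-TZVP and 30.0 kcal/mol at ωB97M-V/def2-TZVP.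

The reaction energies come next, in the same order of levels. At the level of the geometries the step has a -32.9 kcal/mol reaction energy in electronic energy between the minima at the two ends of the path at B3LYP-D3(BJ)/def2-SVP in the gas phase. The next single points yield a -37.4 kcal/mol reaction energy in electronic energy between the minima at the two ends of the path at M06-2X/def2-TZVP//B3LYP-D3(BJ)/def2-SVP in the gas phase. The remaining level returns a -39.6 kcal/mol reaction energy in electronic energy between the minima at the two ends of the path at ωB97M-V/def2-TZVP//B3LYP-D3(BJ)/def2-SVP in the gas phase.

Now the shifts of the barrier against the level of the geometries. For the second level in our order, in electronic energy in the gas phase, the change from B3LYP-D3(BJ)/def2-SVP to M06-2X/def2-TZVP//B3LYP-D3(BJ)/def2-SVP moves the barrier, counted from the minimum at the reactant end of the path, by 0.7 kcal/mol, which counts as about the same. For the third, in electronic energy in the gas phase, the change from B3LYP-D3(BJ)/def2-SVP to ωB97M-V/def2-TZVP//B3LYP-D3(BJ)/def2-SVP moves the barrier, counted from the minimum at the reactant end of the path, by 0.7 kcal/mol, which counts as about the same.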